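The forecaster saw only the drawn structures, the bonds that change, the level and the medium; it saw no number of the calculation. The reaction as drawn is `Fc1cccc(-c2ccc[n:1]c2)c1.C[C:9](=[O:7])[O:4][OH:5]>>Fc1cccc(-c2ccc[n+:1]([O-:5])c2)c1.C[C:9]([OH:7])=[O:4]`. As drawn, from left to right, this step is an oxidation of a pyridine at nitrogen to its N-oxide by a peracid. Partner A is `Fc1cccc(-c2ccc[n:1]c2)c1`, which bears N1, and partner B is `C[C:9](=[O:7])[O:4][OH:5]`, which bears H5, O4, O5, O7 and C9.

Partner A holds two six-membered rings joined by a single bond, one a pyridine ring and the other a benzene ring bearing fluorine. N1 is the pyridine nitrogen. In partner B, C9 bears a methyl group, a double bond to O7 and a single bond to O4. O4 is joined to O5, and O5 carries H5. On the product side, N1 is bonded to O5 and the former H5 sits on O7. N1-O5 and H5-O7 form, while O5-H5 and O5-O4 break. C9-O7 drops to a single bond and O4-C9 rises to a double bond.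

The forecaster pictured the lone pair on N1 attacking O5 with O5-O4 breaking and H5 moving to O7 in the same motion. The forecaster reasoned that the fluorine would reduce the nucleophilicity of the nitrogen slightly. The forecaster reasoned that the methyl group on C9 would make the peracid a somewhat weaker oxidant. Both effects should nudge the barrier upward. It assumed that the gas phase would leave the developing charge separation unstabilized. The forecaster inferred its figure for the barrier from these points. The forecaster expected O5-O4 to be clearly stretched at the transition state, and N1-O5 should still be long. The forecaster judged that considerable bond breaking, a new bond short of its final length and an unfinished proton transfer would make the transition state central.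

Turning to the energies, unless the sentence names something else, read every energy as electronic energy at ωB97X-D/def2-SVP on geometries from B3LYP-D3(BJ)/def2-SVP in the gas phase and every barrier as measured from the separated molecules. The overall step comes with a reaction energy that comes to -25.6 kcal/mol in electronic energy between the separate, relaxed molecules of the two sides at ωB97X-D/def2-SVP//B3LYP-D3(BJ)/def2-SVP in the gas phase. The calculation first gives a barrier that comes to 12.5 kcal/mol in electronic energy above the separated molecules at B3LYP-D3(BJ)/def2-SVP in the gas phase. Next comes a barrier that comes to 21.1 kcal/mol in electronic energy above the separated molecules at ωB97X-D/def2-SVP//B3LYP-D3(BJ)/def2-SVP in the gas phase. The blind forecast of 17.0 kcal/mol for the barrier in electronic energy above the separated molecules at ωB97X-D/def2-SVP//B3LYP-D3(BJ)/def2-SVP in the gas phase lies 4.1 kcal/mol under the calculated value.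

Reshaping the two molecules has its price: the electronic distortion energy of partner A at B3LYP-D3(BJ)/def2-SVP in the gas phase, 1.3 kcal/mol, is smaller than that of partner B, 32.6 kcal/mol. The distorted partners meet with an electronic interaction energy of -21.5 kcal/mol between the two distorted partners at the transition state at B3LYP-D3(BJ)/def2-SVP in the gas phase. The saddle point itself has a single imaginary frequency of 410i cm-1. In the motion across it, O5-O4 makes up 48% of the stretching of the four forming and breaking bonds in the imaginary mode, and N1-O5 makes up 44% of the stretching of the four forming and breaking bonds in the imaginary mode.

The peroxide link begins with O5-O4 at 1.43 Å at the reactant end of the path. The optimised structure has O5-O4 at 1.89 Å at the transition state, and the forecast of 1.85 Å for O5-O4 is 0.04 Å shorter than the calculated value and counts as a hit. The nitrogen side shows N1-O5 at 1.29 Å at the product end of the path and N1-O5 at 1.81 Å at the transition state. The forecast of 2.00 Å for N1-O5 is 0.19 Å longer than the calculated value. On the proton, H5-O7 at the transition state, 1.59 Å, is longer than O5-H5, 1.01 Å.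

The frontier orbitals of the separated molecules include the HOMO of partner A at -6.7 eV at B3LYP-D3(BJ)/def2-SVP and the LUMO of partner B at -0.4 eV at B3LYP-D3(BJ)/def2-SVP. The gap from the HOMO of partner A to the LUMO of partner B at B3LYP-D3(BJ)/def2-SVP, 6.3 eV, and the gap from the HOMO of partner B to the LUMO of partner A at B3LYP-D3(BJ)/def2-SVP, 6.3 eV, are about the same.

For the electrons and the progress of the bonds, bond orders are Wiberg bond orders in the IAO basis and charges are IAO charges, at B3LYP-D3(BJ)/def2-SVP. The ring nitrogen has -0.23 e on N1 at the reactant end of the path and -0.03 e on N1 at the transition state. The peroxide oxygen bonded to C9 has -0.18 e on O4 at the reactant end of the path and -0.39 e on O4 at the transition state. Between the molecules, partner A has given up 0.43 e of charge at the transition state, and partner B has taken up 0.43 e of charge at the transition state.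

The saddle-point structure carries N1-O5 with a bond order of 0.49 at the transition state and O5-O4 with a bond order of 0.45. The two bonds to the proton show O5-H5 with a bond order of 0.69 and H5-O7 with a bond order of 0.17. In terms of progress, N1-O5 stands at 37% of its change in bond order, and O5-O4 stands at 54% of its change in bond order. For the proton, O5-H5 stands at 2% of its change in bond order, and H5-O7 stands at 25% of its change in bond order. On average the four forming and breaking bonds stand at 30% of their change in bond order. The calculation assigns a synchronicity of 0.64 at the transition state. As for the look of the transition state, the blind forecast that the transition state would be central does not hold: the transition state is early.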